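`Brc1ccc([CH:8]=[CH2:6])cc1.C[C:3](=[O:5])[O:4][OH:7]`

We start with what sits where on the board. C8 bears a ring with a bromine on it, C6 is a bare methylene end, and a double bond joins the two. On the other molecule O7 carries H7 and is bonded to O4, and O4 sits on the carbon C3, which also bears the carbonyl oxygen O5 and a methyl group. Drawn in full, the step is `Brc1ccc([CH:8]=[CH2:6])cc1.C[C:3](=[O:5])[O:4][OH:7]>>Brc1ccc([C@H:8]2[CH2:6][O:7]2)cc1.C[C:3]([OH:5])=[O:4]`. As drawn, from left to right, this step is an epoxidation of an alkene by a peracid (the Prilezhaev reaction). The drawing tells us which bonds must change: C6-O7, C8-O7 and H7-O5 form, while O7-H7 and O7-O4 break. C6-C8 drops to a single bond, C3-O5 drops to a single bond, and O4-C3 rises to a double bond. The drawn product `Brc1ccc([C@H]2CO2)cc1` has a three-membered ring, and `CC(=O)O` is the other product.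

What would one expect from these structures alone? The forecaster reasoned that the ring should stabilize positive charge at C8, and it expected O7 to act as an electrophile and approach C6 more closely. The forecaster thought that the bromine would slow the attack a little, but it also thought that conjugation with the ring would keep the double bond reasonably nucleophilic. The forecaster guessed its barrier from this electronic picture. The forecaster argued that the weak O7-O4 bond should stretch considerably at an early stage, and it judged that C8-O7 would be the most retarded change, since the ring would tolerate the charge at C8. So O7-O4 should lead and C8-O7 should follow. The forecaster judged that the transition state would be central, since breaking and making would both be partial there. It expected the reaction to be downhill, yet not so downhill that the saddle would be very early. The forecaster expected a single stage through one transition state, with the shift of H7 to O5 included.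

Now we turn to the calculation. For its numbers, energies are given in electronic energy at B3LYP-D3(BJ)/def2-SVP in the gas phase and a barrier is counted from the complex of the two partners, unless something else is named. As for our vocabulary, by bond order is meant the Wiberg bond order in the IAO basis, by charge the IAO charge.

We put a finger on O7 and the atoms it deals with. 4% of the way along the stretch of the path in which the bonds change, the electronic energy at B3LYP-D3(BJ)/def2-SVP in the gas phase lies 13.5 kcal/mol above the complex of the two partners; C6-O7 measures 2.26 Å (bond order 0.09), C8-O7 measures 2.57 Å (0.05), H7-O5 measures 1.72 Å (0.11), O7-H7 measures 1.00 Å (0.74), O7-O4 measures 1.51 Å (0.88).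

Where does the transition state lie? The transition state is reached at 32% of the stretch of the path in which the bonds change. On its place, the blind forecast that the transition state would be central does not hold: early or late is judged here by the bond orders: on average the several forming and breaking bonds have come 26% of their way at the transition state (early under 40%, late over 60%), which makes it early; the place on the way, in per cent of the stretch, is a second measure.

For the climb we get a barrier of 31.9 kcal/mol in electronic energy above the complex of the two partners at ωB97M-V/def2-TZVP//B3LYP-D3(BJ)/def2-SVP in the gas phase, and beside it stands a barrier of 22.3 kcal/mol in electronic energy above the complex of the two partners at B3LYP-D3(BJ)/def2-SVP in the gas phase. The blind forecast of 16.0 kcal/mol for the barrier in electronic energy above the complex of the two partners at B3LYP-D3(BJ)/def2-SVP in the gas phase turned out 6.3 kcal/mol too low.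

Do the bonds change together or one after the other? The blind forecast that the path would run in one stage holds: along the path the bonds change in one stage. As to the sequence at O7, the forecast that O7-O4 would change before C8-O7 along the path holds: along the path C8-O7 lags behind O7-O4. At the two carbons, along the path C8-O7 lags behind C6-O7. Next comes H7. Along the path H7-O5 and O7-H7 change together.

Our next stop keeps an eye on H7 and O4. 97% of the way along the stretch of the path in which the bonds change, the electronic energy at B3LYP-D3(BJ)/def2-SVP in the gas phase lies 20.5 kcal/mol below the complex of the two partners; C6-O7 measures 1.39 Å (bond order 0.97), C8-O7 measures 1.79 Å (0.71), H7-O5 measures 1.00 Å (0.70), O7-H7 measures 1.59 Å (0.16), O7-O4 measures 2.39 Å (0.03). From the point at 97% of that stretch the energy has 31.0 kcal/mol yet to fall to the minimum at the product end of the path. The calculation gives a reaction energy of -51.5 kcal/mol in electronic energy between the minima at the two ends of the path at B3LYP-D3(BJ)/def2-SVP in the gas phase.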